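Notes for later, on this single step: `[CH:9]#[N+:5][CH2-:4].Fc1cc(F)cc(C[C:2]#[CH:7])c1>>Fc1cc(F)cc(C[C:2]2=[CH:7][CH2:4][N:5]=[CH:9]2)c1`.

At first sight of the structures the forecaster thought, probably mistakenly, that the carbanion-like C4 would be the most nucleophilic site of its molecule; in a simple nitrile ylide that site is usually the nitrile carbon, here C9. The step drawn here, read from left to right, is a 1,3-dipolar cycloaddition of a nitrile ylide to an alkyne. For the record, partner A is `[CH:9]#[N+:5][CH2-:4]`, which bears C4, N5 and C9, and partner B is `[CH:7]#[C:2]Cc1cc(F)cc(F)c1`, which bears C2 and C7. Reading the drawing: C9 carries one hydrogen and a triple bond to N5, N5 bears the formal positive charge, and C4 is a methylene end with the formal negative charge. On the other side, C7 is the terminal alkyne carbon, and C2 carries a methylene link to a benzene ring with two fluorine atoms. Two bonds must form: C9-C2 and C4-C7. The product holds a five-membered ring. In that ring N5 is double-bonded to C9, and C2 is double-bonded to C7.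

In line with its view of C4, the forecaster reasoned that C9 would be the more electrophilic end of partner A, though C9 is probably the nucleophilic end instead. It reasoned that the terminal carbon C7 would be the more electrophilic alkyne position, so the bond from C4 to C7 should form first and be the shorter. The forecaster expected the bond from C9 to the internal carbon C2 to trail and to be the longer. The forecaster reasoned that so reactive a dipole should have a low barrier. It argued that the new sigma bonds should release a great deal of energy. The forecaster pictured long forming bonds and concluded that the transition state would be early. The forecaster guessed a figure for the barrier and one for each forming bond.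

Now the calculation, starting from the saddle point itself. The optimised structure has a single imaginary frequency of 420i cm-1. C9-C2 makes up 48% of the stretching of the two forming bonds in the imaginary mode, and C4-C7 makes up 52% of the stretching of the two forming bonds in the imaginary mode. The path runs in one stage.

How long is each forming bond at that point? Starting with the bond to C2, the geometry has C9-C2 measuring 2.43 Å at the transition state. The forecast of 2.75 Å for C9-C2 was 0.32 Å too long. Over at C7, the calculation finds C4-C7 measuring 2.45 Å. The forecast of 2.25 Å for C4-C7 was 0.20 Å too short. For scale, the new ring has C9-C2 measuring 1.48 Å at the product end of the path and C4-C7 measuring 1.50 Å.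

Next, how far have the bonds come? Charges are IAO charges and bond orders are Wiberg bond orders in the IAO basis, at B3LYP-D3(BJ)/def2-SVP. The saddle point carries a C9-C2 bond order of 0.21 at the transition state and a C4-C7 bond order of 0.22. Of the bonds already in place, the structure shows a C2-C7 bond order of 2.64 and an N5-C4 bond order of 1.48. C9-C2 has covered 19% of the way to its product bond order, and C4-C7 has covered 21% of the way to its product bond order. Along the path C4-C7 and C9-C2 change together. On average the two forming bonds stand at 20% of their change in bond order at the transition state. The blind forecast that the transition state would be early holds: the transition state is early.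

Now the frontier orbitals of the two molecules. The gap from the HOMO of partner A to the LUMO of partner B at B3LYP-D3(BJ)/def2-SVP, 5.0 eV, is smaller than the gap from the HOMO of partner B to the LUMO of partner A at B3LYP-D3(BJ)/def2-SVP, 6.5 eV.

On to the energies. Here the level is ωB97M-V/def2-TZVP//B3LYP-D3(BJ)/def2-SVP in the gas phase, energies are told in electronic energy and a barrier is measured from the separated molecules, save where something else is named. What does it cost to bend the partners into the saddle-point geometry? The electronic distortion energy of partner B at B3LYP-D3(BJ)/def2-SVP in the gas phase, 7.2 kcal/mol, is smaller than that of partner A, 10.5 kcal/mol. Against that distortion stands an electronic interaction energy of -12.1 kcal/mol between the two distorted partners at the transition state at B3LYP-D3(BJ)/def2-SVP in the gas phase. Over the whole step, the calculation gives a reaction energy of -95.4 kcal/mol at ωB97M-V/def2-TZVP//B3LYP-D3(BJ)/def2-SVP in the gas phase, in electronic energy, between the separate, relaxed molecules of the two sides. How high is the climb? A first figure is a barrier of 5.5 kcal/mol at B3LYP-D3(BJ)/def2-SVP in the gas phase, in electronic energy, above the separated molecules. The second figure is a barrier of 7.7 kcal/mol at ωB97M-V/def2-TZVP//B3LYP-D3(BJ)/def2-SVP in the gas phase, in electronic energy, above the separated molecules. The blind forecast of 8.5 kcal/mol for the barrier in electronic energy above the separated molecules at ωB97M-V/def2-TZVP//B3LYP-D3(BJ)/def2-SVP in the gas phase was 0.8 kcal/mol too high, which counts as a hit.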